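Student: When the diazo compound meets the bromoalkyne, what actually happens along the way from two molecules to the ring?

Tutor: Let us begin with what the drawings show. The first partner is `Clc1ccc([CH:6]=[N+:4]=[N-:5])cc1`. Its reacting carbon C6 carries one hydrogen and the chlorophenyl ring, and it is joined to N4, which bears the formal positive charge. N4 in turn is joined to the terminal N5, which bears the formal negative charge. The second partner is `C[C:2]#[C:9]Br`. Here C2 carries the methyl group and C9 carries the bromine, and the two are joined by a triple bond.

Now look at the product, `C[C:2]1=[C:9](Br)[C@@H:6](c2ccc(Cl)cc2)[N:4]=[N:5]1`. C6 has become bonded to the bromine-bearing C9, and N5 has become bonded to the methyl-bearing C2. Two bonds form, C6-C9 and N5-C2, and none is drawn as broken. The product ring has five members. Within it, C9-C2 drops to a double bond and C6-N4 drops to a single bond. C6 now has four different neighbours, so it is a stereocentre.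

That leaves several things open which the drawings cannot tell us. Where on the path does the transition state lie? How high is it? How long are the two new bonds at given points, and where does each reach the midpoint of its change?

Two conventions are needed to follow the path. For the energies, barriers are counted from the complex of the two partners; unless something else is named they are given in electronic energy, in the gas phase, at B3LYP-D3(BJ)/def2-SVP. For the bonding, bond orders are Wiberg bond orders in the IAO basis.

Start near the reactant end and watch the two gaps between the partners, one at the carbon end of the diazo group and one at its nitrogen end: at 26% of the stretch of the path in which the bonds change the electronic energy at B3LYP-D3(BJ)/def2-SVP in the gas phase is 18.4 kcal/mol above the complex of the two partners, with C6-C9 at 2.32 Å (bond order 0.23), N5-C2 at 2.38 Å (0.19).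

Where, then, is the top of the hill? In the calculation, the transition state comes at 29% of the stretch of the path in which the bonds change, and judged by how far the bond changes have come, the transition state is early. The reacting atoms form a ring of five atoms there. The height of this saddle point comes out as a barrier of 18.6 kcal/mol in electronic energy above the complex of the two partners at B3LYP-D3(BJ)/def2-SVP in the gas phase. A single-point energy on the same geometry gives a barrier of 20.5 kcal/mol in electronic energy above the complex of the two partners at ωB97M-V/def2-TZVP//B3LYP-D3(BJ)/def2-SVP in the gas phase.

Does anything interrupt the path beyond the top, such as a resting place with only one of the bonds made? As computed, the path runs in one stage.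

Next, ask of each new bond where its midpoint falls. For the carbon-carbon contact, C6-C9 is half changed at 44% of the stretch of the path in which the bonds change. For the nitrogen-carbon contact, N5-C2 is half changed at 55% of that stretch.

Finally, look at the molecule at a point between those two marks, again watching both gaps and the energy: at 51% of the stretch of the path in which the bonds change the electronic energy at B3LYP-D3(BJ)/def2-SVP in the gas phase is 10.2 kcal/mol above the complex of the two partners, with C6-C9 at 1.99 Å (bond order 0.61), N5-C2 at 2.12 Å (0.49).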